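`CC(C)(C)[C:2]#[CH:7].C[BH:6]C`

C7-B6 forms, C2-H6 forms and B6-H6 breaks in `CC(C)(C)[C:2]#[CH:7].C[BH:6]C>>CC(C)(C)/[CH:2]=[CH:7]/[B:6](C)C`. Two small molecules meet here. The first is a terminal alkyne: C7 is the end carbon of the triple bond and carries one hydrogen, and C2 is the inner carbon and carries a tert-butyl group. The second is dimethylborane, in which boron B6 carries two methyl groups and the hydrogen H6. Boron goes onto the end carbon, and H6 crosses from boron to the inner carbon. The triple bond between C7 and C2 is a double bond in the product. C7 now bears the dimethylboryl group and C2 bears the former H6, and the boron and the tert-butyl group stand on opposite sides of that double bond. A card (the numbers of one class's reactions, counted together) of this reaction's class rests on 32 reactions that we have computed ourselves; each is, as drawn, a hydroboration of an alkyne by a free monomeric borane, boron and hydrogen adding to one side over four centres; they all pair a terminal alkyne with dimethylborane, or methoxyethyne with catecholborane; the card takes, of each reaction, the path that forms the new stereogenic double bond in the (E) form. At ωB97M-V/def2-TZVP//B3LYP-D3(BJ)/def2-SVP in the gas phase, all energies are electronic; a barrier counts from the separated molecules. Half of the card's barriers lie under 1.6 kcal/mol, half over it; the middle eight tenths reach from 0.0 kcal/mol to 3.4 kcal/mol. The card checks itself: one member is left out and estimated by the median of the rest, and so each in turn; the mean miss is 1.6 kcal/mol, and 84% of the members are met within two kcal/mol. For this reaction, left out of the count, the card says 1.6 kcal/mol. Computed, this reaction's barrier comes to -0.3 kcal/mol. The minus sign means that the saddle point lies below the separated molecules, which first bind to a complex. Held against the range that eight in ten of the card's barriers fill, this barrier lies under its lower end. At 1.9 kcal/mol too high, the estimate's miss is about as large as the card's mean error of 1.6 kcal/mol. At the saddle point, for C7-B6 eight of ten of the card's reactions have 1.74 Å to 1.82 Å, the card estimates 1.77 Å, and the calculation gives 1.78 Å; for C2-H6 eight of ten of the card's reactions have 1.85 Å to 1.97 Å, the card estimates 1.87 Å, and the calculation gives 1.90 Å; for B6-H6 eight of ten of the card's reactions have 1.23 Å to 1.25 Å, the card estimates 1.25 Å, and the calculation gives 1.24 Å.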